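`C[S:6][O:2][CH2:7][C:3]#[C:5]c1ccccc1Cl`

Which bonds change in this step between which atoms, how large is its barrier, and what does that say for a next step of its class?

A methyl group sits on S6 and an ortho-chlorophenyl group on C5 in the reaction `C[S:6][O:2][CH2:7][C:3]#[C:5]c1ccccc1Cl>>C[S@@:6](=[O:2])[C:5](c1ccccc1Cl)=[C:3]=[CH2:7]`. The step drawn here, read from left to right, is a [2,3]-sigmatropic rearrangement of a propargylic sulfenate to an allenyl sulfoxide.

In the reactant, S6 carries that methyl group and a single bond to O2, and O2 is joined by a single bond to the methylene carbon C7. C7 bears two hydrogens and is bonded to C3, one end of the carbon-carbon triple bond C5-C3. The other end of that triple bond, C5, carries the aryl ring directly, and the chlorine of the ring stands on the carbon next to the point of attachment. C3 bears no substituent beyond C7 and C5. The chain from S6 to C5 runs through O2, C7 and C3, and these five atoms are the reacting atoms: at the saddle point they form a ring of five atoms. The methyl group and the aryl ring keep all their own bonds in the step.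

One new bond forms, C5-S6, and joins the sulfur to the aryl-bearing alkyne carbon. One bond breaks, C7-O2. C3-C7 rises to a double bond. O2-S6 rises to a double bond. C5-C3 drops from a triple to a double bond. The product `[CH2:7]=[C:3]=[C:5](c1ccccc1Cl)[S@@:6](C)=[O:2]` is an allene, with C3 between double bonds to C5 and C7; C5 now bears the sulfur and the aryl ring, and S6 carries the methyl group, the oxygen and C5 as a sulfoxide, drawn with a defined configuration at sulfur.

Counted from the reactant at its lowest located minimum: electronic energies, gas phase, geometries from B3LYP-D3(BJ)/def2-SVP throughout. From B3LYP/def2-SVP to B3LYP-D3(BJ)/def2-SVP this step's barrier goes from 26.5 kcal/mol to 22.7 kcal/mol: by -3.8 kcal/mol. Over 65 steps of the class, computed alike, that change has a median of -2.3 kcal/mol; its middle eight tenths run from -4.0 kcal/mol to -0.8 kcal/mol: this step lies inside that span. Add the class's median to a barrier at B3LYP/def2-SVP: in eight of ten or more of these steps the sum lay within 1.7 kcal/mol of the barrier at B3LYP-D3(BJ)/def2-SVP; on a next step of the class allow for as much. This step's own sum, 24.2 kcal/mol, misses its barrier at B3LYP-D3(BJ)/def2-SVP by 1.5 kcal/mol: within the allowance; without the median added the miss is 3.8 kcal/mol; this step is itself among the 65 steps counted.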